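Bonds to make and break, with `COC(=O)[c:6]1c(=O)o[cH:8][cH:5][cH:4]1.C1[CH:9]=[CH:7]1>>COC(=O)[C@@:6]12C(=O)O[C@@H:8]([CH:5]=[CH:4]1)[C@H:7]1C[C@@H:9]21` as the reaction: C6-C9 and C8-C7 are the new ones, and no bond breaks outright. Everything else is a change of order: C6-C4, C5-C8 and C9-C7 each drop to a single bond, and C4-C5 rises to a double bond.

Read the two partners off the drawing. `COC(=O)[c:6]1[cH:4][cH:5][cH:8]oc1=O` is a six-membered ring: C6, the lactone carbonyl carbon, the ring oxygen, C8, C5, C4. C6 carries the methyl ester group and stands next to the lactone carbonyl; C8 is the ring carbon bonded to the ring oxygen. So the four-carbon stretch that reacts runs C6, C4, C5, C8, with C6 and C8 as its ends. `[CH:7]1=[CH:9]C1` is cyclopropene: C9 and C7 are its two alkene carbons, and a methylene completes the three-membered ring.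

Now pair the ends: C6 goes to C9 and C8 goes to C7, a cycloaddition across the pyranone ring. The product is `COC(=O)[C@:6]12[CH:4]=[CH:5][C@H:8](OC1=O)[C@H:7]1C[C@H:9]12`. C6 has four carbon neighbours there: the ester carbon, the lactone carbonyl carbon, C4 and C9. C8 keeps its hydrogen and the ring oxygen, and has C5 and C7 as carbon neighbours. Between C6 and C8 run three bridges of two atoms each: C4 and C5, which hold the one carbon-carbon double bond left; the lactone carbonyl carbon and the ring oxygen; C9 and C7. That third bridge is also part of a cyclopropane, whose methylene stays as drawn. The ester group and the lactone carbonyl come through unchanged.

What barrier does this saddle point carry?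

No structure was relaxed in a solvent: each number there rests on single points at the gas-phase geometries and is set against the gas phase; energies are electronic, at B3LYP-D3(BJ)/def2-SVP, the barrier counted from the complex of the two partners; 0.5 kcal/mol or less counts as about the same. The calculation finds a barrier of 10.7 kcal/mol in the gas phase for this step. The ring oxygen stays bonded to C8 and to the lactone carbonyl carbon on both sides of the arrow. In acetonitrile the conductor-like model leaves the barrier unchanged to the tenth of a kcal/mol and SMD raises it by 0.1 kcal/mol: both count as about the same as in the gas phase. In toluene the conductor-like model leaves the barrier unchanged to the tenth of a kcal/mol and SMD raises it by 0.1 kcal/mol: both count as about the same as in the gas phase. In the conductor-like model the barrier comes out about the same in acetonitrile and in toluene: 0.0 kcal/mol apart. C4 and C5 each keep their one hydrogen on both sides of the arrow. By charge is meant the IAO charge. The labelled atoms are C4, C5, C6 and C8 of the pyranone ring, with C6 bearing the ester group and C8 the ring oxygen, and C7 and C9 of the cyclopropene; at them C6-C9 and C8-C7 form, C6-C4, C5-C8 and C9-C7 drop to single bonds, and C4-C5 rises to a double bond. At the transition state the labelled atoms bear about as much charge, signs aside, as at the reactant end of the path. Take 100 steps computed alike whose labelled atoms bear about as much charge, signs aside, at the transition state: acetonitrile in the conductor-like model lowers the barrier in 55 of them, leaves it about the same in 33 and raises it in 12; this step is among the 33 with about the same barrier; in SMD acetonitrile leaves this step's barrier about the same.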